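The molecule `O=C1CC[CH:1]=[C:6]1Br` is built on a five-membered ring that holds a carbonyl group, two methylene groups and a double bond. That double bond joins C1 and C6. C6 carries the bromine atom and sits next to the carbonyl carbon of the ring; C1 carries a hydrogen atom and sits next to a methylene group. The other partner, `N#Cc1cccc([C:7](=[O:4])[O:3][OH:2])c1`, carries a cyano group and a peracid group on one benzene ring. In the peracid group, C7 sits on the benzene ring and holds O4 by a double bond and O3 by a single bond; O3 is bonded to O2, and O2 to H2.

The step as drawn runs `O=C1CC[CH:1]=[C:6]1Br.N#Cc1cccc([C:7](=[O:4])[O:3][OH:2])c1>>O=C1CC[C@H:1]2[C@:6]1(Br)[O:2]2.N#Cc1cccc([C:7]([OH:4])=[O:3])c1`. As drawn, from left to right, this step is an epoxidation of an alkene by a peracid (the Prilezhaev reaction). In the drawing, C1-O2, C6-O2 and H2-O4 form, while O2-H2 and O2-O3 break. C1-C6 drops to a single bond, C7-O4 drops to a single bond, and O3-C7 rises to a double bond. The product `O=C1CC[C@@H]2O[C@]12Br` holds a three-membered ring of two carbon atoms and one oxygen atom, and it keeps the bromine atom and the ketone carbonyl. The other product, `N#Cc1cccc(C(=O)O)c1`, keeps the cyano group and carries a carboxylic acid group.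

The setting, unless another is named: electronic energy, B3LYP-D3(BJ)/def2-SVP, the gas phase; a barrier is measured from the complex of the two partners. Bond orders are Wiberg bond orders in the IAO basis. The atom to look at is O2, with its contacts to C1, C6, O3 and H2, and then H2 with its contact to O4. Once 3% of the stretch of the path in which the bonds change lies behind, the electronic energy at B3LYP-D3(BJ)/def2-SVP in the gas phase has come to 14.3 kcal/mol above the complex of the two partners; C1-O2 measures 2.26 Å (bond order 0.07), C6-O2 measures 2.54 Å (0.04), H2-O4 measures 1.70 Å (0.11), O2-H2 measures 1.00 Å (0.74), O2-O3 measures 1.49 Å (0.91).

O2 has two carbon atoms to reach, C1 and C6, and H2 has O4 to reach. Do the bonds change together or one after the other? Along the path C1-O2 changes before C6-O2. In numbers, C1-O2 has made half of its change by 37% of the stretch of the path in which the bonds change, and C6-O2 has made half of its change by 73% of that stretch. Along the path O2-O3 and C1-O2 change together, and along the path H2-O4 lags behind O2-O3. Along the path H2-O4 and O2-H2 change together. The path has a single stage.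

Where does the transition state lie? 35% of the stretch of the path in which the bonds change lies before the transition state. The several forming and breaking bonds have made 27% of their change in bond order at the transition state, on average: by that measure (under 40% early, over 60% late) it is early; where it lies on the way, in per cent of the stretch, is another measure. Which of the two new bonds to O2 has come further at that saddle point? At the transition state, C6-O2 is less advanced than C1-O2. The calculation gives the climb to the transition state as a 24.7 kcal/mol barrier in electronic energy above the complex of the two partners at B3LYP-D3(BJ)/def2-SVP in the gas phase. Beside it stands a 33.8 kcal/mol barrier in electronic energy above the complex of the two partners at ωB97M-V/def2-TZVP//B3LYP-D3(BJ)/def2-SVP in the gas phase.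

At the transition state itself, O2 is again the atom to look at, with its contacts to C1, C6, O3 and H2. Once 35% of the stretch of the path in which the bonds change lies behind, the electronic energy at B3LYP-D3(BJ)/def2-SVP in the gas phase has come to 24.7 kcal/mol above the complex of the two partners; C1-O2 measures 1.89 Å (bond order 0.40), C6-O2 measures 2.26 Å (0.21), H2-O4 measures 1.64 Å (0.15), O2-H2 measures 1.01 Å (0.71), O2-O3 measures 1.82 Å (0.51).

The point at 35% of that stretch is not the path's end: its energy stands 70.5 kcal/mol above the minimum at the product end of the path. The step has a -45.8 kcal/mol reaction energy in electronic energy between the minima at the two ends of the path at B3LYP-D3(BJ)/def2-SVP in the gas phase.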